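`N[O:6][C:10](=[O:8])[C:9](O)=[CH2:3]>>N[O:6][CH2:3][C:9](O)=[C:10]=[O:8]` is the first reaction, and `c1n[cH:12][c:11](O[CH3:4])[nH]1>>C1=N[CH2:12][C:11](=[O+][CH2-:4])N1` is the second reaction. The first reaction starts from one open-chain molecule, `N[O:6][C:10](=[O:8])[C:9](O)=[CH2:3]`. Its centre is the carbonyl carbon C10, which is doubly bonded to O8 and singly bonded to two further atoms, O6 and C9. O6 is the ester-type oxygen, and its other bond goes to the nitrogen of an amino group. C9 carries a hydroxyl group and is doubly bonded to the terminal methylene carbon C3. Read along the chain, O6, C10, C9 and C3 stand in a row, with O6 at one end and C3 at the other. Five bonds to hydrogen can be counted: two on C3, one in the hydroxyl group, two in the amino group. In the change, O6 leaves the carbonyl carbon and attaches to the methylene carbon: C10-O6 breaks and C3-O6 forms. The carbon skeleton adjusts in the same step: C9-C3 drops to a single bond, and C10-C9 rises to a double bond. O8 is drawn doubly bonded to C10 on both sides of the arrow. At the saddle point O6, C10, C9 and C3 make up a ring of four atoms, and O8, the fifth labelled atom, stands outside the ring. The product `N[O:6][CH2:3][C:9](O)=[C:10]=[O:8]` keeps the amino group on O6 and the hydroxyl group on C9, and every hydrogen stays on the atom that held it. New at the end are an ether-type link from O6 to a saturated C3 and a ketene unit, in which C9, C10 and O8 are joined by two consecutive double bonds; gone are the ester-type carbonyl group and the terminal alkene. Each barrier is counted from the minimum at the reactant end of the path; all stand at ωB97M-V/def2-TZVP on geometries from B3LYP-D3(BJ)/def2-SVP in the gas phase. A frequency calculation at B3LYP-D3(BJ)/def2-SVP gives the zero-point and thermal terms; the temperature is 298.15 K. For the first reaction, in kcal/mol: 75.1 in electronic energy, 73.0 with zero-point energy, 73.0 as an enthalpy, 73.2 as a free energy (harmonic, 1 atm), 73.1 as a free energy (low modes after Grimme, 1 M).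

The second reaction also starts from one molecule, `c1n[cH:12][c:11](O[CH3:4])[nH]1`. The compound is a five-membered ring made of three carbon atoms and two nitrogen atoms, drawn with delocalised bonds, and it bears a methoxy group. One ring nitrogen carries a hydrogen, the other carries none. C11 is the ring carbon that holds the methoxy oxygen, and it lies between the hydrogen-bearing nitrogen and C12. C12 is a ring carbon with one hydrogen of its own, and its other ring neighbour is the bare nitrogen. C4 is the methyl carbon of the methoxy group, and H4 is one of its three hydrogens. Six bonds to hydrogen can be counted: three on C4, one on C12, one on the ring carbon bonded to both nitrogens, one on nitrogen. In the change H4 passes from the methyl carbon to the ring: C4-H4 breaks and C12-H4 forms. C11-C12 drops to a single bond. The oxygen between C4 and C11 keeps both of its neighbours. In the product `C1=N[CH2:12][C:11](=[O+][CH2-:4])N1` C12 is a saturated ring carbon with two hydrogens, and the ring retains one drawn double bond, from the bare nitrogen to the ring carbon that is bonded to both nitrogens. C11 is now doubly bonded to the exocyclic oxygen, which carries a formal positive charge, and C4 is left as a methylene end with a formal negative charge. New at the end are the separated formal charges and the saturated C12; gone are the methyl group and the delocalised ring. From electronic energy to free energy, the second reaction's barrier in kcal/mol reads 73.6 (electronic energy), 70.1 (zero-point energy added), 69.7 (enthalpy), 70.7 (free energy, harmonic, 1 atm), 70.6 (free energy, low modes after Grimme, 1 M). Moving the standard state from 1 atm to 1 M leaves both free-energy barriers as they are: in each reaction one species goes in and one saddle point comes out. What is left of the last step once the standard state is set aside, -0.1 in the first reaction and -0.1 kcal/mol in the second, is the low modes' treatment after Grimme.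

Read off the drawings, the two reactions share several features. Each is a migration within one molecule: one atom gives up its bond at one site and bonds to a carbon atom elsewhere in the same skeleton, and each product has the atoms of its reactant. In each, the receiving carbon begins in a carbon-carbon double bond or its delocalised counterpart and ends saturated. The differences are also plain in the drawings. The migrating atom of the first reaction is an oxygen that takes an amino group along, whereas the second moves a single hydrogen. The first reactant is an open chain and the second a ring. The first product is drawn with neutral atoms throughout, whereas the second product bears two formal charges. The first reaction creates a cumulated pair of double bonds, the second an oxygen-carbon double bond outside the ring. On the atoms that move and on the count of molecules, one or more of the bonds that form or break in the second reaction end at a hydrogen atom, in the first reaction none does; both start from one molecule and end as one. In the computed pair, oxygen migration against hydrogen migration, counted as the first reaction's barrier less the second's, the gap is +1.5 kcal/mol in electronic energy and +2.5 kcal/mol in free energy (low modes after Grimme, 1 M): it has moved by no more than 1.0 kcal/mol. Where O6 travels from C10 to C3, the first reaction's zero-point step, -2.1 kcal/mol, lies between the first and the last tenth of the 2,894 reactions from one molecule with no hydrogen among the atoms whose bonds form or break, whose changing bonds close a ring of four: median -1.9, first and last tenth -3.3 and -0.8 kcal/mol. With H4 passing from C4 to C12, the second reaction's zero-point step, -3.5 kcal/mol, lies between the first and the last tenth of the 830 reactions from one molecule, where a hydrogen goes from carbon to carbon: median -3.7, first and last tenth -5.2 and -2.7 kcal/mol. For hydrogen migration next to oxygen migration, adding zero-point energy moves the second reaction's barrier by -3.5 and the first reaction's by -2.1 kcal/mol: the second reaction's step is the lower by 1.4 kcal/mol. Bonds to hydrogen can be counted off each reactant, and the first reaction has five modes above 2,500 cm-1 in the reactant and five at the saddle point; the second has six and five; in both the first count equals the number of bonds to hydrogen atoms. C4-H4 breaks in the second reaction, and of the two zero-point steps the modes above 2,500 cm-1 give -0.2 in the first reaction and -4.5 kcal/mol in the second, 4.3 kcal/mol apart, the lower in the second reaction; all other modes together give -1.9 in the first and +1.0 kcal/mol in the second. As in 79 of 100 pairs of this kind, the reaction with a hydrogen among the atoms whose bonds form or break has the lower zero-point step. The modes above 2,500 cm-1 are the stretches of the bonds to hydrogen; in the second reaction the hydrogen whose bond breaks has no such stretch at the saddle point, and that stretch's zero-point energy comes off the barrier.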